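The bonds to make and the bonds to weaken can be read, by their atom labels, from the reaction as drawn: `N#CC[N:4]=[N+:6]=[N-:1].C1CC1[C:3]#[CH:7]>>N#CC[n:4]1[n:6][n:1][c:3](C2CC2)[cH:7]1`. The step drawn here, read from left to right, is a 1,3-dipolar cycloaddition of an azide to an alkyne.

N4-C7 and N1-C3 are the two bonds that have to be made, each joining an end of the azide to an end of the alkyne. No bond in this step breaks outright. N6-N1 and C7-C3 remain links between the same atoms, and both lose bond order on the way to the product.

The azide is `N#CC[N:4]=[N+:6]=[N-:1]`. Its three nitrogens run in a chain, N4, N6, N1, with a positive formal charge drawn on N6 and a negative one on N1. N4 is the nitrogen that carries the rest of the molecule: a methylene carbon, which in turn bears a cyano group. That cyano group is not among the bonds that change.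

The alkyne is `[CH:7]#[C:3]C1CC1`, and its triple bond is C7-C3. C7 is the terminal carbon and bears one hydrogen. C3 bears a cyclopropyl group, a three-membered carbon ring that comes through the step intact as drawn.

The product is `N#CC[n:4]1[cH:7][c:3](C2CC2)[n:1][n:6]1`. What is new in it is a five-membered triazole ring made of N4, N6, N1, C3 and C7, and the formal charges of the azide are gone. N4 now bears the methylene carbon and C7, C3 bears the cyclopropyl group and N1, and C7 bears its hydrogen and N4.

Geometries from B3LYP-D3(BJ)/def2-SVP; on them electronic energies in the gas phase, barriers from the separated molecules. -2.8 kcal/mol: by so much this step's barrier moves from M06-2X/def2-TZVP, 22.2 kcal/mol, to ωB97M-V/def2-TZVP, 19.4 kcal/mol. The class's own record, 125 steps computed alike: a median move of -2.7 kcal/mol, eight of ten from -3.2 kcal/mol to -2.3 kcal/mol: this step lies inside that span. In eight of ten or more of these steps the class's median, added to the barrier at M06-2X/def2-TZVP, gave the barrier at ωB97M-V/def2-TZVP to within 0.5 kcal/mol: on a next step of the class computed alike allow for that much. Held against this step: the sum, 19.5 kcal/mol, lies 0.1 kcal/mol from the barrier at ωB97M-V/def2-TZVP, 19.4 kcal/mol: inside the allowance.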